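Question: what does "the barrier" mean for the step below, when one saddle point can be quoted as several numbers?

The nitrile oxide `CC(C)[C:3]#[N+:6][O-:8]` has an isopropyl group on C3, and C3 is triple-bonded to N6, which bears a formal positive charge. N6 in turn carries O8, which bears a formal negative charge. The alkyne `C[C:7]#[C:4]C` has a methyl group on each end of its triple bond, on C7 and on C4. As drawn, the step is `CC(C)[C:3]#[N+:6][O-:8].C[C:7]#[C:4]C>>CC(C)[c:3]1[n:6][o:8][c:4](C)[c:7]1C`.

The step drawn here, read from left to right, is a 1,3-dipolar cycloaddition of a nitrile oxide to an alkyne.

Reading the two sides against each other, C3-C7 forms and O8-C4 forms, one new bond at each end of the chain of C3, N6 and O8. The product carries a five-membered ring of C3, N6, O8, C4 and C7, with the isopropyl group on C3 and a methyl group on each of C4 and C7.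

How high does the saddle point between these two ends stand? From which zero is that height counted? What becomes of the number when the level of theory changes on the same structures, and when a solvent continuum replaces the gas phase?

Any number needs a convention: unless the sentence names something else, read every energy as electronic energy at ωB97M-V/def2-TZVP on geometries from B3LYP-D3(BJ)/def2-SVP in the gas phase and every barrier as measured from the separated molecules. The calculation then gives a 17.3 kcal/mol barrier in electronic energy above the separated molecules at ωB97M-V/def2-TZVP//B3LYP-D3(BJ)/def2-SVP in the gas phase.

The two molecules also form a complex, the minimum at the reactant end of the path, and that minimum is a starting point of its own. For the same saddle point the calculation arrives at a 22.1 kcal/mol barrier in electronic energy above the complex of the two partners at ωB97M-V/def2-TZVP//B3LYP-D3(BJ)/def2-SVP in the gas phase. How far apart do the two zeros lie on the level that produced the geometries? Counted from the complex of the two partners the barrier in electronic energy at B3LYP-D3(BJ)/def2-SVP in the gas phase is 6.4 kcal/mol higher than counted from the separated molecules. Keep basis-set superposition in mind: with a double-zeta basis, partners that sit close use each other's basis functions, so the complex and the saddle point both come out a few kcal/mol too low relative to the separated molecules.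

The next question concerns the level of theory, with the structures held fixed. Level after level on the same structures (the saddle point and the minima on both sides, from B3LYP-D3(BJ)/def2-SVP), the barrier in electronic energy above the separated molecules in the gas phase reads 13.0 kcal/mol at B3LYP-D3(BJ)/def2-SVP, 16.7 kcal/mol at M06-2X/6-31G(d), 19.5 kcal/mol at ωB97X-D/def2-TZVP and 17.3 kcal/mol at ωB97M-V/def2-TZVP. Each shift can also be stated on its own. With B3LYP-D3(BJ)/def2-SVP as the reference, M06-2X/6-31G(d)//B3LYP-D3(BJ)/def2-SVP gives a barrier, counted from the separated molecules, that is 3.7 kcal/mol higher, in electronic energy in the gas phase. Likewise, with B3LYP-D3(BJ)/def2-SVP as the reference, ωB97X-D/def2-TZVP//B3LYP-D3(BJ)/def2-SVP gives a barrier, counted from the separated molecules, that is 6.5 kcal/mol higher, in electronic energy in the gas phase.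

What does a solvent continuum do to the count? For acetonitrile, the barrier, counted from the separated molecules, rises by 2.1 kcal/mol on the way from the gas phase into a conductor-like polarizable continuum model of acetonitrile, at B3LYP-D3(BJ)/def2-SVP, in electronic energy, and the barrier, counted from the separated molecules, rises by 2.5 kcal/mol on the way from the gas phase into the SMD (solvation model based on density) continuum model of acetonitrile, at B3LYP-D3(BJ)/def2-SVP, in electronic energy. For toluene, the barrier, counted from the separated molecules, rises by 1.2 kcal/mol on the way from the gas phase into a conductor-like polarizable continuum model of toluene, at B3LYP-D3(BJ)/def2-SVP, in electronic energy, and the barrier, counted from the separated molecules, rises by 2.4 kcal/mol on the way from the gas phase into the SMD (solvation model based on density) continuum model of toluene, at B3LYP-D3(BJ)/def2-SVP, in electronic energy.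

Where does the step lead, once the ring has closed? The path shows a reaction energy of -72.7 kcal/mol in electronic energy between the minima at the two ends of the path at B3LYP-D3(BJ)/def2-SVP in the gas phase. The calculation also gives a reaction energy of -77.5 kcal/mol in electronic energy between the minima at the two ends of the path at ωB97M-V/def2-TZVP//B3LYP-D3(BJ)/def2-SVP in the gas phase.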